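`Fc1ccc([C:5]#[N+:4][O-:9])cc1.C[C:6](C(F)(F)F)=[CH2:7]>>C[C@@:6]1(C(F)(F)F)[O:9][N:4]=[C:5](c2ccc(F)cc2)[CH2:7]1`

`Fc1ccc([C:5]#[N+:4][O-:9])cc1.C[C:6](C)=[CH2:7]>>C[C:6]1(C)[O:9][N:4]=[C:5](c2ccc(F)cc2)[CH2:7]1`

Taken from left to right as drawn, the one reaction is a 1,3-dipolar cycloaddition of a nitrile oxide to an alkene and so is the other.

Both reactions have the same nitrile oxide on the left-hand side: a fluorophenyl ring carries C5, C5 is triply bonded to N4, and N4 is bonded to O9, with a positive formal charge on N4 and a negative one on O9. Beside it stands an alkene in which C6 is doubly bonded to the methylene carbon C7. The right-hand side of each reaction holds one molecule, with a five-membered ring of the atoms C6, O9, N4, C5 and C7. This molecule has two bonds that the left-hand side lacks: the new bond C5-C7 and the new bond O9-C6. No bond is gone entirely. C5-N4 is a double bond on the right-hand side, and C7-C6 drops to a single bond; the formal charges on N4 and O9 are gone as well. The one group that is changed stands on C6. In both alkenes C6 carries a methyl group; its second substituent is a trifluoromethyl group in the trifluoromethyl member and a methyl group in the methyl member. This group sits directly on an atom whose bonds change: on the left-hand side on the doubly bonded alkene carbon, on the right-hand side on the ring carbon bonded to O9 and C7.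

For both members the reaction energy is taken between the separate, relaxed molecules of the two sides, right-hand side less left-hand side; structures are not part of the comparison: reactants and products are those of B3LYP-D3(BJ)/def2-SVP, and so are the harmonic frequencies; the level B3LYP-D3(BJ)/def2-SVP and the gas phase are common to the four reaction energies; a difference of 1.0 kcal/mol or less is too close to call; above that, the lower reaction energy is the more negative or less positive one; the conditions behind a free energy are an ideal gas at 1 atm for each molecule, and 298.15 K; a product that is one molecule has less free motion than the two reactants had, and only the free energy counts that loss of entropy. The trifluoromethyl member has a reaction energy of -45.5 kcal/mol in electronic energy, the methyl member one of -46.2 kcal/mol: too close to call, the difference being 0.7 kcal/mol. Taken in free energy, the reaction energy is -28.2 kcal/mol in the trifluoromethyl member's case and -29.4 kcal/mol in the methyl member's; the methyl member's reaction energy is the lower of the two, by 1.2 kcal/mol. The methyl member's reaction energy less the trifluoromethyl member's equals the energy of an exchange on paper, in which the methyl member's reaction runs forwards and the trifluoromethyl member's backwards. The shifts from electronic energy to free energy are +17.3 kcal/mol (the trifluoromethyl member) and +16.8 kcal/mol (the methyl member); that takes the difference from -0.7 kcal/mol to -1.2 kcal/mol: a change of 0.5 kcal/mol. From 961 reactions of this class 865 pairs were formed and counted: 0.5 kcal/mol is the median size of a difference's change, 17.2 kcal/mol that of a reaction energy's shift; in eight pairs out of ten the change is 1.0 kcal/mol or less; a lower member can be named in electronic energy in 624 pairs: in free energy the same member is lower in 553, the other in none, and the call is too close in 71; this pair was itself counted. If a further pair from the class is to be judged, estimate the difference in free energy by the one in electronic energy; eight times out of ten the two lie within 1.0 kcal/mol; in 553 of the 624 ranked pairs the lower member stays the same; the 0.5 kcal/mol of a difference compares with 17.2 kcal/mol for a reaction energy on its own: at least double; whether the harmonic treatment is right in itself, these counts do not say. Carried over unchanged, this pair's difference would be off by 0.5 kcal/mol, within the 1.0 kcal/mol allowed; in electronic energy no lower member can be named, while in free energy the methyl member lies lower.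

How often such an estimate holds was counted on some computed cases of the class; for further cases it may hold less often.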